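How high is the barrier when this palladium alkyl passes a hydrogen to the metal? `[Pd:1]([Cl:6])([C@H:3](C(OC)=O)[CH2:5]c1c(c(ccc1)Cl)-c1c([nH]c2nn(c(N)c2c1)C)=O)<-[P:4](c1ccccc1)(c1ccccc1)c1ccccc1>>[PdH:1]<-1([Cl:6])(<-[CH:5](c2c(-c3cc4c([nH]c3=O)nn(C)c4N)c(Cl)ccc2)=[CH:3]1C(OC)=O)<-[P:4](c1ccccc1)(c1ccccc1)c1ccccc1` The step is a beta-hydride elimination at palladium. An arrow shows a ligand atom that lends electrons to the metal, and arrows from neighbouring carbons stand for one side-on hold. Both geometries and energies are those of a neural network potential, OrbMol v2.

The ligands of Pd1 at the start include triphenylphosphine and chloride, and the metal also holds the alkyl carbon C3, which carries a methyl ester. Its neighbour C5 carries a benzene ring. That ring holds a chlorine atom and, between the chlorine and C5, a six-membered lactam ring fused to a five-membered pyrazole ring, which bears an amino group and a methyl group on nitrogen. The drawing leaves it out, but at the start H5 and C5 are already held by Pd1, an agostic contact. In the drawing Pd1-H5 forms while C5-H5 breaks; C5 joins Pd1 as part of the bound alkene. On Pd1, C3 lies opposite P4 at the start and the former H5 opposite Cl6 at the end, and no rearranged form was examined. The bound alkene ends with its two groups on opposite sides of the double bond.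

Given the drawing, the type of step and a note on the start, and no number, the forecaster reasoned that the hydrogen already leaning on the metal had paid most of the cost of reaching it. What remained, it judged, was to stretch that bond and carry the hydrogen across while the two carbons became a side-on alkene. It saw the carbon and the phosphine as two strong donors competing across the metal, which weakened that metal-carbon bond and lifted the start, and it took the place opposite the chloride as a good seat for a new hydride. It weighed the ester, which held the start down a little and raised the barrier, against the aryl ring, whose overlap with the growing alkene lowered it, though the groups on the ring might twist it away. It settled on a small barrier, a step level or mildly uphill, and a saddle point late in the hydrogen transfer, with the metal-hydrogen bond almost finished and the carbon-hydrogen bond stretched well past its starting length.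

Take the moving hydrogen first. C5-H5 is 1.21 Å at the start and 1.69 Å in the transition structure, and Pd1-H5 is 1.56 Å in the transition structure and 1.53 Å at the end. The guess of 1.52 Å for C5-H5 in the transition state proved 0.17 Å too short, and on Pd1-H5 at the saddle the forecaster gave 1.60 Å, which is 0.04 Å too long. At the transition state the angle C5-H5-Pd1 is 88°, at the end 72°.

Now the carbons. Pd1-C5 is 2.29 Å at the start and 2.26 Å at the saddle, and Pd1-C3 goes from 2.03 Å at the start to 2.14 Å in the transition state and to 2.28 Å at the end. At the transition state C3-C5 stands at 1.41 Å; it is 1.48 Å at the start and 1.37 Å at the end.

The other two ligands come next. Pd1-P4 stands at 2.29 Å in the transition structure, against 2.35 Å at the start and 2.24 Å at the end, and at the start Pd1-Cl6 is 2.30 Å, at the saddle point 2.36 Å, at the end 2.39 Å.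

Then the energies. OrbMol v2 imitates ωB97M-V/def2-TZVPD, and a small network trained at this level on like steps corrected its electronic energies. Zero-point energy is not part of the electronic energies, and a hydrogen moves in this step. Barriers start from the starting minimum, in gas-phase electronic energy. The step has an activation barrier of 2.9 kcal/mol. The barrier comes from a single starting conformer. The guess for the barrier, 6.0 kcal/mol, ended up 3.1 kcal/mol too high. The end lies at 0.1 kcal/mol against the start, which counts as level. In one direction, forward or back, the barrier lies near the method's error.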